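`O=[S@@:1](c1ccccc1)[O:8][CH2:6][C:9]#[C:4]C1CC1`

A: Sulfur S1 carries a phenyl ring and a terminal oxygen, and it is also bonded to O8. O8 sits on the methylene carbon C6, C6 sits on the alkyne carbon C9, and the other alkyne carbon, C4, bears a cyclopropyl ring.

B: And the step as drawn?

A: `O=[S@@:1](c1ccccc1)[O:8][CH2:6][C:9]#[C:4]C1CC1>>O=[S@@:1](c1ccccc1)(=[O:8])[C:4](C1CC1)=[C:9]=[CH2:6]`

B: Name it.

A: As drawn, from left to right, this step is a [2,3] rearrangement of a propargyl sulfinate to an allenyl sulfone.

B: Which bonds have to change?

A: C4-S1 forms and C6-O8 breaks. O8-S1 rises to a double bond, so sulfur ends up with two oxygens. C9-C6 rises to a double bond and C4-C9 drops to a double bond, which leaves C4, C9 and C6 as an allene. At the saddle point the reacting atoms S1, O8, C6, C9 and C4 form a ring of five atoms.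

B: Where was that saddle point found?

A: The saddle point and the minima on both sides were optimised at B3LYP-D3(BJ)/def2-SVP, in the gas phase. Every other level here is a single point on those geometries.

B: How high is the barrier, then, and which way does each change of level take it?

A: Unless something else is named, barriers are counted from the reactant at its lowest located minimum and given in electronic energy, in the gas phase, at B3LYP-D3(BJ)/def2-SVP. Start with the first of the other levels. In electronic energy in the gas phase, the change from B3LYP-D3(BJ)/def2-SVP to B3LYP/6-31G(d)//B3LYP-D3(BJ)/def2-SVP raises the barrier, counted from the reactant at its lowest located minimum, by 1.9 kcal/mol.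

B: And the next level on that basis set?

A: In electronic energy in the gas phase, the change from B3LYP-D3(BJ)/def2-SVP to B3LYP-D3(BJ)/6-31G(d)//B3LYP-D3(BJ)/def2-SVP lowers the barrier, counted from the reactant at its lowest located minimum, by 2.5 kcal/mol.

B: Now the same functional on the other basis set.

A: In electronic energy in the gas phase, the change from B3LYP-D3(BJ)/def2-SVP to B3LYP-D3(BJ)/def2-TZVP//B3LYP-D3(BJ)/def2-SVP lowers the barrier, counted from the reactant at its lowest located minimum, by 5.4 kcal/mol.

B: And a different functional with its own basis set?

A: In electronic energy in the gas phase, the change from B3LYP-D3(BJ)/def2-SVP to M06-2X/6-311+G(d,p)//B3LYP-D3(BJ)/def2-SVP raises the barrier, counted from the reactant at its lowest located minimum, by 6.4 kcal/mol.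

B: What are the barriers themselves, in that order?

A: The barrier in electronic energy above the reactant at its lowest located minimum in the gas phase, always with the saddle point and the minima on both sides as optimised at B3LYP-D3(BJ)/def2-SVP, comes to 31.7 kcal/mol at B3LYP-D3(BJ)/def2-SVP, 33.6 kcal/mol at B3LYP/6-31G(d), 29.2 kcal/mol at B3LYP-D3(BJ)/6-31G(d), 26.3 kcal/mol at B3LYP-D3(BJ)/def2-TZVP and 38.1 kcal/mol at M06-2X/6-311+G(d,p).

B: Now the reaction energies. Where does the product lie relative to the reactant at each level?

A: The optimised structures carry a reaction energy that comes to -1.9 kcal/mol between the reactant and the product, each at its lowest located minimum, in electronic energy at B3LYP-D3(BJ)/def2-SVP in the gas phase. Next comes a reaction energy that comes to 0.1 kcal/mol between the reactant and the product, each at its lowest located minimum, in electronic energy at B3LYP/6-31G(d)//B3LYP-D3(BJ)/def2-SVP in the gas phase. Then there is a reaction energy that comes to -6.2 kcal/mol between the reactant and the product, each at its lowest located minimum, in electronic energy at B3LYP-D3(BJ)/6-31G(d)//B3LYP-D3(BJ)/def2-SVP in the gas phase. The other basis set brings a reaction energy that comes to -14.6 kcal/mol between the reactant and the product, each at its lowest located minimum, in electronic energy at B3LYP-D3(BJ)/def2-TZVP//B3LYP-D3(BJ)/def2-SVP in the gas phase. The last entry is a reaction energy that comes to -0.6 kcal/mol between the reactant and the product, each at its lowest located minimum, in electronic energy at M06-2X/6-311+G(d,p)//B3LYP-D3(BJ)/def2-SVP in the gas phase. Outside that comparison, ωB97M-V/def2-TZVP, which benchmarks usually find more accurate, gives this step a barrier of 32.5 kcal/mol and a reaction energy of -13.6 kcal/mol on the same geometries.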